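`COc1cccc(/[C:4](C)=[S+:8]/[O-:6])c1.FC(F)(F)[C:7]#[CH:9]`

The sulfine carbon C4 carries a methyl group and a benzene ring with a methoxy group meta to C4, and C4 is double-bonded to S8, which in turn carries O6. S8 is drawn with a positive charge and O6 with a negative charge. The alkyne is terminal: C9 carries one hydrogen, and C7 carries a trifluoromethyl group. The reaction as drawn is `COc1cccc(/[C:4](C)=[S+:8]/[O-:6])c1.FC(F)(F)[C:7]#[CH:9]>>COc1cccc([C@:4]2(C)[S:8][O:6][C:7](C(F)(F)F)=[CH:9]2)c1`. The step drawn here, read from left to right, is a 1,3-dipolar cycloaddition of a sulfine (a thiocarbonyl oxide) to an alkyne. This sulfine has two forms, and this step starts from the one with the larger group on carbon across from the oxygen; its barrier and reaction energy count from that form alone. Two bonds form. C4-C9 joins the sulfine carbon to the hydrogen-bearing alkyne carbon, and O6-C7 joins the sulfine oxygen to the alkyne carbon with the trifluoromethyl group. C4-S8 drops to a single bond, and C9-C7 drops to a double bond. The product, `COc1cccc([C@@:4]2(C)[CH:9]=[C:7](C(F)(F)F)[O:6][S:8]2)c1`, is a neutral five-membered ring made of C4, S8, O6, C7 and C9, with no formal charge left on S8 or O6. C4 now has four single bonds, to the methyl group, the benzene ring, S8 and C9, and it is drawn as a stereocentre with one configuration. S8 is bonded to C4 and O6 alone, each by a single bond. C9 is now an alkene carbon bearing its hydrogen and the bond to C4, and C7 is an alkene carbon bearing the trifluoromethyl group and the bond to O6. As its zero a barrier has the separated molecules; the structures are the gas-phase ones throughout, and a solvent model is laid on them in single-point calculations; one level serves throughout, B3LYP-D3(BJ)/def2-SVP, and the energies are electronic. This step's barrier is 10.0 kcal/mol in the gas phase and 11.2 kcal/mol in a conductor-like polarizable continuum model of toluene, and the shift is +1.2 kcal/mol. Across the 695 steps counted in this class, the median shift of the barrier is +1.7 kcal/mol; eight of ten lie between +0.9 kcal/mol and +2.3 kcal/mol; this step belongs to those counted and lies within that span. For a further step that belongs to this class, add 1.7 kcal/mol to its barrier in the gas phase to estimate the one in the conductor-like model of toluene, in most cases within 0.8 kcal/mol, the farthest that the span runs from its median; that margin is on the change of medium alone. Worked through for this step, 10.0 kcal/mol plus 1.7 kcal/mol equals 11.7 kcal/mol; in the conductor-like model of toluene the calculation finds 11.2 kcal/mol; the gap, 0.5 kcal/mol, lies inside the margin; without the 1.7 kcal/mol of the rule the gap is 1.2 kcal/mol.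

How often such an estimate holds was counted on some computed cases of the class; for further cases it may hold less often.

Oxidised sulfur needs a larger basis than def2-SVP. With the geometries unchanged, a better level, ωB97M-V/def2-TZVP, gives this step a gas-phase barrier of 18.9 kcal/mol.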